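How far along its path does the saddle point of this step lie, and where does that stand among steps of its kind?

Let us begin at the reactant end of the path, before any bond has started to change. Two molecules are present there, and the step as drawn is `N#CC[N:9]=[N+:7]=[N-:5].Br[C:6]#[CH:1]>>N#CC[n:9]1[n:7][n:5][c:6](Br)[cH:1]1`.

As drawn, from left to right, this step is a 1,3-dipolar cycloaddition of an azide to an alkyne.

Take the azide atom by atom, as `N#CC[N:9]=[N+:7]=[N-:5]`. Its chain of three nitrogens runs N9, N7, N5, with a double bond between N9 and N7 and another between N7 and N5. N7, in the middle, carries the formal positive charge, and N5, at the outer end, carries the formal negative charge. N9 is the substituted end of the chain. It bears a methylene group, and that methylene group bears a cyano group, so the cyano group stands one carbon away from a reacting atom. Its own bonds are untouched in this step.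

Now the alkyne, `Br[C:6]#[CH:1]`. It has two carbons, C6 and C1, joined by a triple bond. C6 bears a bromine atom and C1 bears a hydrogen atom, so each reacting carbon has one substituent directly on it.

Next, look across to the product, `N#CC[n:9]1[n:7][n:5][c:6](Br)[cH:1]1`. It is a five-membered ring of three nitrogens and two carbons.

Read the labels around that ring, and you can see which atoms have found new partners. N9 is joined to C1, and N5 is joined to C6. So N9-C1 forms and N5-C6 forms: those are the two new bonds, and they close the chain of the azide onto the two carbons of the alkyne.

No bond in the drawing breaks outright. N9-N7, N7-N5 and C1-C6 all remain, now as bonds of the ring. C1-C6 was a triple bond in the alkyne, and N9-N7 and N7-N5 were double bonds in the azide.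

Notice where the substituents end up. Bromine stays on C6, which stands next to N5 in the ring. Hydrogen stays on C1, which stands next to N9. N9 keeps its methylene group with the cyano group on it.

Both ends of the path are now clear, so your question becomes a precise one: at the saddle point, how far have N9-C1 and N5-C6 come?

A bond's progress is the share made of its change in Wiberg bond order from end to end of the path; the energies, electronic, in the gas phase, at B3LYP-D3(BJ)/def2-SVP, count from the complex of the two partners. 19.5 kcal/mol up to the saddle point, -72.0 kcal/mol from end to end of the path. The saddle point has N9-C1 at 2.19 Å (bond order 0.27) and N5-C6 at 2.24 Å (bond order 0.27). At the saddle point the two forming bonds have come 21% of their way on the mean; its class, 145 steps computed alike, has a median of 22%, with eight of ten from 21% to 24%: this step lies at the lower edge of that span, within a point of its end. Cut in two at their median reaction energy, -66.6 kcal/mol, these steps stand so: the more downhill half has its saddle points at a median of 21%, the other half at 22%: within a point of each other: in this class the two halves do not part; this step is of the more downhill half. Beside two other classes computed alike, from the most downhill on, each with its median reaction energy and the median of how far the bonds have come at its saddle points: this step's own class, 145 steps: -66.6 kcal/mol, 22%; 32 steps of the kind a cycloreversion of a primary ozonide to a carbonyl oxide and a carbonyl compound: -10.1 kcal/mol, 54%; 45 steps of the kind a loss of dihydrogen from a cyclohexa-1,4-diene to an arene: -3.4 kcal/mol, 47%. On a next step of this step's class allow for 2 points to either side of the class's median: eight of ten or more of its steps lie within that.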